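Notes to self on a fragmentation step. What the forecaster could see: the drawn structures, the bonds that change, the level and the medium. What it had no access to: any number from the calculation.

The reaction is `C=N[CH:4]([OH:8])[O:5][CH2:7][CH3:2]>>C=N[CH:4]=[O:8].[O:5]=[CH2:7].[CH4:2]`. The reactant `C=N[CH:4]([OH:8])[O:5][CH2:7][CH3:2]` carries a hydroxyl group and an ethoxy group on the same carbon, C4. Read off the drawing: C2-H8 forms, while O8-H8, C4-O5 and C7-C2 break. In the products C4-O8 rises to a double bond, and C7-O5 rises to a double bond as well. The products are `C=N[CH:4]=[O:8]`, `[CH2:7]=[O:5]` and `[CH4:2]`. The reacting atoms H8, O8, C4, O5, C7 and C2 close a ring of six at the saddle point.

Now the forecast. The forecaster reasoned that handing a hydrogen from oxygen to a saturated carbon should be hard. It thought the methyl carbon would be a poor acceptor, and it thought the carbon-carbon bond to be broken would be strong and unpolarised. The forecaster judged that the two oxygens on the central carbon could ease the fragmentation somewhat. The forecaster argued that three sigma bonds would be given up for one new sigma bond plus two new carbonyl pi bonds, so it expected a high barrier. The forecaster held that so much reorganisation should give a transition state that looks like the products. It expected a late transition state with the hydrogen sitting between oxygen and carbon, and its two hydrogen distances were guessed on that footing.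

Then the calculation, geometry to begin with. The saddle point shows 1.31 Å for C2-H8 and 1.32 Å for O8-H8 and 1.66 Å for C4-O5 and 2.14 Å for C7-C2 at the transition state. For the electronic side a definition is needed: by bond order is meant the Wiberg bond order in the IAO basis, by charge the IAO charge, at B3LYP-D3(BJ)/def2-SVP on the data set's geometries. Around the hydrogen the calculation gives a C2-H8 bond order of 0.47 at the transition state and an O8-H8 bond order of 0.35. Among the heavy atoms of the ring, the bond order of C4-O5 at the transition state, 0.59, is larger than that of C7-C2, 0.40. The two carbonyl bonds in the making show a C4-O8 bond order of 1.30 at the transition state and a C7-O5 bond order of 1.41. On how far each bond to hydrogen has come: C2-H8 stands at 48% of its change in bond order, and O8-H8 stands at 60% of its change in bond order. For the ring skeleton: C4-O5 stands at 39% of its change in bond order, and C7-C2 stands at 61% of its change in bond order. One direct comparison is available: C7-C2 and O8-H8 are about equally far along at the transition state. Over the whole set, on average the four forming and breaking bonds stand at 52% of their change in bond order at the transition state. The charges worth keeping in my notes are a charge of -0.57 e on C2 and a charge of 0.27 e on H8.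

Energies next, with the convention stated once: what follows is electronic energy at B3LYP-D3/TZVP in the gas phase wherever nothing else is named, with each barrier counted from the reactant as the data set optimised it on its own. The energies are the RGD1 data set's own, at B3LYP-D3/TZVP; the set assigned the saddle point to this reaction with a trained classifier and reports no path followed from it at a DFT level; bond orders and charges are ours, at B3LYP-D3(BJ)/def2-SVP on the data set's geometries. For the climb the calculation gives a barrier of 69.1 kcal/mol in electronic energy at B3LYP-D3/TZVP in the gas phase (above the reactant as the data set optimised it on its own). Between the two sides it gives a reaction energy of 19.9 kcal/mol in electronic energy at B3LYP-D3/TZVP in the gas phase (between the molecules of the two sides, each as the data set optimised it on its own). For the back reaction it gives a reverse barrier of 49.3 kcal/mol in electronic energy at B3LYP-D3/TZVP in the gas phase (above the separate products, each as the data set optimised it on its own).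

Verdicts, item by item. On the barrier: the blind forecast of 68.0 kcal/mol for the barrier in electronic energy at B3LYP-D3/TZVP in the gas phase (above the reactant as the data set optimised it on its own) came out 1.1 kcal/mol too low, which counts as a hit. On the new bond to hydrogen: the blind forecast of 1.35 Å for C2-H8 at the transition state came out 0.04 Å too long, which counts as a hit. On the old bond to hydrogen: the forecast of 1.30 Å for O8-H8 came out 0.02 Å too short, which counts as a hit. On the look of the saddle point: the blind forecast that the transition state would be late does not hold: the saddle point is central.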